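Start with what the drawing on the left gives you, a four-membered ring with a trifluoromethoxy group on one of its carbons: `O=[C:7]1[O:2][CH2:3][C@H:1]1OC(F)(F)F>>O=[C:7]=[O:2].FC(F)(F)O[CH:1]=[CH2:3]`. The step drawn here, read from left to right, is a loss of carbon dioxide from a beta-lactone ([2+2] cycloreversion to an alkene).

Walk round the ring with me. C7 is the carbonyl carbon: it carries a doubly bonded oxygen that has no label, and it is joined to the ring oxygen O2 and to C1. O2 links C7 to C3. C3 is a methylene carbon, with two hydrogens beside its two ring bonds. And C1? It carries one hydrogen and the trifluoromethoxy group, attached through that group's oxygen, and it is the one stereocentre of the molecule as drawn. The three fluorines all stand on the carbon of that group, and no fluorine stands on a ring atom.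

Which bonds change? Two bonds break: C1-C7, the carbon-carbon bond between the substituted carbon and the carbonyl carbon, and C3-O2, the carbon-oxygen bond between the methylene carbon and the ring oxygen. Look at where they lie: these are the two ring bonds that share no atom. The other two ring bonds, C1-C3 and O2-C7, survive, and each rises to a double bond.

What do you have on the right? Two molecules and no ring. C7 now bears two doubly bonded oxygens, O2 and the unlabelled one. C1 and C3 share the new double bond, with C1 bearing its hydrogen and the trifluoromethoxy group, and C3 a methylene end.

Counted from the reactant at its lowest located minimum: electronic energies, gas phase, geometries from B3LYP-D3(BJ)/def2-SVP throughout. From B3LYP-D3(BJ)/def2-SVP to B3LYP-D3(BJ)/def2-TZVP this step's barrier goes from 43.1 kcal/mol to 40.8 kcal/mol: by -2.3 kcal/mol. In its class, 167 steps computed alike, the same change comes to -3.1 kcal/mol in the median and to between -3.9 kcal/mol and -2.3 kcal/mol in eight of ten: this step lies at the upper edge of that span. A next step of this class computed alike: its barrier at B3LYP-D3(BJ)/def2-SVP plus the class's median, give or take 0.8 kcal/mol, is what to expect at B3LYP-D3(BJ)/def2-TZVP: it held in eight of ten or more of these steps. For this step the sum is 40.0 kcal/mol and the barrier at B3LYP-D3(BJ)/def2-TZVP 40.8 kcal/mol: 0.8 kcal/mol apart, within the allowance; without the median added the miss is 2.3 kcal/mol; this step is itself among the 167 steps counted.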